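I start with the drawing: `CC(=O)OC[C:3]1([C:4](=[O:2])[N-:9][Br:6])CC1>>CC(=O)OC[C:3]1([N:9]=[C:4]=[O:2])CC1.[Br-:6]`. The molecule carries a three-membered carbon ring. C3 is a member of that ring and bears no hydrogen. Outside the ring, C3 holds a methylene arm that ends in the ester group, and it holds C4. C4 is a carbonyl carbon, double-bonded to O2 and single-bonded to N9. N9 bears the formal negative charge and also holds Br6.

The step drawn here, read from left to right, is a Hofmann rearrangement of an N-haloamide anion to an isocyanate and a halide ion.

Now I do the bookkeeping. C3-N9 forms. C3-C4 breaks. N9-Br6 breaks. C4-N9 rises to a double bond. C3 moves from C4 to N9 and takes its ring and its arm along. Br6 leaves as the bromide ion, and the formal charge goes with it.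

That leaves me with open questions. Does N9-Br6 go on its own, leaving a nitrogen for C3 to reach later? Or does C3 start moving while Br6 is still attached? Is there an intermediate on the way?

I go to the saddle point. Its geometry has C3-N9 at 2.00 Å and C3-C4 at 1.67 Å and N9-Br6 at 2.58 Å at the transition state. I set that beside the starting structure, which has a C3-C4 distance of 1.54 Å at the reactant end of the path and an N9-Br6 distance of 1.96 Å.

Next I need a yardstick for progress: the bond orders are of Wiberg's kind, in the IAO basis and the charges are IAO charges, at B3LYP-D3(BJ)/ma-def2-SVP (with p functions on hydrogen). How far has each bond come? N9-Br6 has covered 66% of the way to its product bond order at the transition state. For the migrating carbon, C3-N9 has covered 29% of the way to its product bond order, and C3-C4 has covered 33% of the way to its product bond order.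

What about the sequence? Along the path N9-Br6 changes before C3-N9, and along the path N9-Br6 changes before C3-C4. Along the path C3-C4 and C3-N9 change together. I can settle the intermediate question as well: the path runs in one stage.

Which atom takes up the negative charge on the way to the saddle point? I check Br6, with a charge of -0.11 e on Br6 at the reactant end of the path and a charge of -0.73 e on Br6 at the transition state. I check N9 too, with a charge of -0.57 e on N9 at the reactant end of the path and a charge of -0.34 e on N9 at the transition state.

Where does this saddle point lie between the two ends? The transition state is central, and the three forming and breaking bonds have made 43% of their change in bond order on average at the transition state.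

Now I turn to the energy. The level is ωB97M-V/def2-TZVP//B3LYP-D3(BJ)/ma-def2-SVP (with p functions on hydrogen) in a conductor-like polarizable continuum model of water, the energies are given in electronic energy and a barrier is counted from the minimum at the reactant end of the path, unless something else is named; the geometries were optimised in that medium too. How high is the climb? The calculation gives an 18.6 kcal/mol barrier in electronic energy above the minimum at the reactant end of the path at ωB97M-V/def2-TZVP//B3LYP-D3(BJ)/ma-def2-SVP (with p functions on hydrogen) in a conductor-like polarizable continuum model of water.

Where does the step end? The calculation puts the end of the step at a -39.5 kcal/mol reaction energy in electronic energy between the minima at the two ends of the path at ωB97M-V/def2-TZVP//B3LYP-D3(BJ)/ma-def2-SVP (with p functions on hydrogen) in a conductor-like polarizable continuum model of water.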